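`c1ccc([C:3]#[N+:2][S-:9])cc1.C[C:8]1=[CH:4]C1`

I start with what is drawn. On one side I see a phenyl ring on C3. C3 carries a triple bond to N2. N2 bears the formal plus charge, and S9 sits on N2 with the formal minus charge. That makes a straight chain of three atoms, C3, N2 and S9, with the phenyl ring at the carbon end. On the other side I see a three-membered carbon ring with a double bond between C8 and C4. C8 bears a methyl group. C4 bears one hydrogen. The third ring atom is a methylene carbon, joined to both C8 and C4.

I write the reaction down: `c1ccc([C:3]#[N+:2][S-:9])cc1.C[C:8]1=[CH:4]C1>>C[C@:8]12C[C@H:4]1[S:9][N:2]=[C:3]2c1ccccc1`. As drawn, from left to right, this step is a 1,3-dipolar cycloaddition of a nitrile sulfide to an alkene.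

Now I read the product side. C3 is joined to C8, and S9 is joined to C4. Two bonds form, C3-C8 and S9-C4. The chain of three atoms and the pair C8 and C4 close a five-membered ring. C8-C4 drops to a single bond. That bond is shared with the three-membered ring, which is still drawn. N2 and C3 are joined by a double bond on the product side. S9 stays bonded to N2, and neither atom carries a formal charge there. The phenyl ring stays on C3. The methyl group stays on C8. C8 and C4 are both drawn as stereocentres.

I follow the path now, from the reactant end to the product end. Here the level is B3LYP-D3(BJ)/def2-SVP in the gas phase, energies are told in electronic energy and a barrier is measured from the complex of the two partners, save where something else is named. By bond order is meant the Wiberg bond order in the IAO basis.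

I take the two forming bonds by their labels, C3-C8 and S9-C4. 3% of the way along the stretch of the path in which the bonds change, the electronic energy at B3LYP-D3(BJ)/def2-SVP in the gas phase lies 6.8 kcal/mol above the complex of the two partners; C3-C8 measures 2.71 Å (bond order 0.05), S9-C4 measures 2.93 Å (0.07).

Where does the transition state lie? The transition state comes at 25% of the stretch of the path in which the bonds change.

How high is the climb to it? The climb comes out as a 10.2 kcal/mol barrier above the complex of the two partners, in electronic energy at B3LYP-D3(BJ)/def2-SVP in the gas phase. Beside it stands a 12.6 kcal/mol barrier above the complex of the two partners, in electronic energy at ωB97M-V/def2-TZVP//B3LYP-D3(BJ)/def2-SVP in the gas phase.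

How far have the two forming bonds come at the transition state? The two forming bonds have made 21% of their change in bond order at the transition state, on average: by that measure (under 40% early, over 60% late) it is early; where it lies on the way, in per cent of the stretch, is another measure. Along the path the bonds change in one stage.

I turn to C3-C8 and S9-C4 again. 98% of the way along the stretch of the path in which the bonds change, the electronic energy at B3LYP-D3(BJ)/def2-SVP in the gas phase lies 47.8 kcal/mol below the complex of the two partners; C3-C8 measures 1.55 Å (bond order 0.96), S9-C4 measures 2.05 Å (0.90). The path goes on beyond the point at 98% of that stretch: the energy there is still 11.9 kcal/mol above the minimum at the product end of the path. The calculation gives a reaction energy of -59.7 kcal/mol between the minima at the two ends of the path, in electronic energy at B3LYP-D3(BJ)/def2-SVP in the gas phase. On the same geometries the more reliable ωB97M-V/def2-TZVP gives this step a reaction energy of -70.2 kcal/mol.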